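Take the ring of six atoms that the reacting atoms form at the saddle point, and find them in the reaction as drawn: `C[C:1](=[NH:9])[O:8][CH2:7]/[CH:6]=[CH:4]/c1ccc(F)cc1>>C[C:1]([NH:9][C@H:4](c1ccc(F)cc1)[CH:6]=[CH2:7])=[O:8]`. Go round them in turn: N9, C1, O8, C7, C6, C4, and back to N9. What has to change? N9-C4 forms and O8-C7 breaks. C1-O8 rises to a double bond, and N9-C1 drops to a single bond. C7-C6 rises to a double bond, and C6-C4 drops to a single bond. The fluorophenyl ring stays on C4, and the methyl group stays on C1. As drawn, from left to right, this step is a [3,3]-sigmatropic rearrangement of an allylic imidate to an amide (the Overman type).

The saddle point and the minima on both sides were optimised at B3LYP-D3(BJ)/def2-SVP, and every other level you meet today is a single point on those geometries. So you have some questions to put. What barrier does each level give for this step? What reaction energy does each level give? And how far does each barrier lie from the one at the geometry's own level?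

What follows is electronic energy at B3LYP-D3(BJ)/def2-SVP in the gas phase, with each barrier counted from the reactant at its lowest located minimum, wherever nothing else is named. How high is the saddle point at the geometry's own level? The calculation gives a barrier of 33.8 kcal/mol at B3LYP-D3(BJ)/def2-SVP in the gas phase, in electronic energy, above the reactant at its lowest located minimum. Now the single points, one functional after another. Next comes a barrier of 36.7 kcal/mol at PBE0-D3(BJ)/def2-SVP//B3LYP-D3(BJ)/def2-SVP in the gas phase, in electronic energy, above the reactant at its lowest located minimum. Then you have a barrier of 39.7 kcal/mol at ωB97X-D/def2-SVP//B3LYP-D3(BJ)/def2-SVP in the gas phase, in electronic energy, above the reactant at its lowest located minimum. And with another basis set in the name? There you find a barrier of 38.6 kcal/mol at ωB97M-V/def2-TZVP//B3LYP-D3(BJ)/def2-SVP in the gas phase, in electronic energy, above the reactant at its lowest located minimum.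

Now look at the two ends of the path. Where does the product lie? The geometry's own level assigns a -14.8 kcal/mol reaction energy at B3LYP-D3(BJ)/def2-SVP in the gas phase, in electronic energy, between the reactant and the product, each at its lowest located minimum. Your next entry is a -16.0 kcal/mol reaction energy at PBE0-D3(BJ)/def2-SVP//B3LYP-D3(BJ)/def2-SVP in the gas phase, in electronic energy, between the reactant and the product, each at its lowest located minimum. Write beside it a -17.1 kcal/mol reaction energy at ωB97X-D/def2-SVP//B3LYP-D3(BJ)/def2-SVP in the gas phase, in electronic energy, between the reactant and the product, each at its lowest located minimum. The list closes with a -14.0 kcal/mol reaction energy at ωB97M-V/def2-TZVP//B3LYP-D3(BJ)/def2-SVP in the gas phase, in electronic energy, between the reactant and the product, each at its lowest located minimum.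

Back to the barrier, then, and to the shifts, in the same order of levels. Going from B3LYP-D3(BJ)/def2-SVP to PBE0-D3(BJ)/def2-SVP//B3LYP-D3(BJ)/def2-SVP, in electronic energy in the gas phase, raises the barrier, counted from the reactant at its lowest located minimum, by 2.9 kcal/mol. For the next level, going from B3LYP-D3(BJ)/def2-SVP to ωB97X-D/def2-SVP//B3LYP-D3(BJ)/def2-SVP, in electronic energy in the gas phase, raises the barrier, counted from the reactant at its lowest located minimum, by 5.9 kcal/mol. And for the level with the other basis set, going from B3LYP-D3(BJ)/def2-SVP to ωB97M-V/def2-TZVP//B3LYP-D3(BJ)/def2-SVP, in electronic energy in the gas phase, raises the barrier, counted from the reactant at its lowest located minimum, by 4.8 kcal/mol.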